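What do the drawn structures say before any energy is asked for? In `C=[C:9]([CH:6]=[CH2:3])[CH2:1][OH:2]` the carbon C9 carries three groups: an unlabelled methylene end joined to it by a double bond, the vinyl group made of C6 and C3, and the hydroxymethyl group made of C1, O2 and H2. The products are `[CH2:1]=[O:2]` and `C=[C:9]=[CH:6][CH3:3]`. To get from one side to the other, H2 has to leave oxygen and arrive on the terminal carbon of the vinyl group: O2-H2 breaks and C3-H2 forms. In the same step C1-C9 breaks, which sets the one-carbon fragment free. C1-O2 rises to a double bond, C9-C6 rises to a double bond, and C6-C3 drops to a single bond. At the saddle point the reacting atoms form a ring of six atoms: C9, C6, C3, H2, O2 and C1.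

How high is the climb, and from where is it counted? A convention has to be fixed before any answer: energies are given in electronic energy at B3LYP-D3(BJ)/def2-SVP in the gas phase, unless something else is named, and a barrier is counted from the minimum at the reactant end of the path. The saddle point and the minima on both sides were optimised at B3LYP-D3(BJ)/def2-SVP, and every other level is a single point on those geometries.

With that settled, the step has a barrier in electronic energy above the minimum at the reactant end of the path at B3LYP-D3(BJ)/def2-SVP in the gas phase that comes to 49.6 kcal/mol. Where does the path end? The products lie at a 24.6 kcal/mol reaction energy in electronic energy between the minima at the two ends of the path at B3LYP-D3(BJ)/def2-SVP in the gas phase.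

How much of this number belongs to the molecule, and how much to the level chosen? Take the levels one by one. For the nearest relative of the geometry's own level, going from B3LYP-D3(BJ)/def2-SVP to B3LYP/def2-SVP//B3LYP-D3(BJ)/def2-SVP, in electronic energy in the gas phase, moves the barrier, counted from the minimum at the reactant end of the path, by 0.4 kcal/mol, which counts as about the same. What happens with a different level altogether? In the next case, going from B3LYP-D3(BJ)/def2-SVP to M06-2X/def2-TZVP//B3LYP-D3(BJ)/def2-SVP, in electronic energy in the gas phase, raises the barrier, counted from the minimum at the reactant end of the path, by 6.0 kcal/mol. For the remaining one, going from B3LYP-D3(BJ)/def2-SVP to ωB97M-V/def2-TZVP//B3LYP-D3(BJ)/def2-SVP, in electronic energy in the gas phase, raises the barrier, counted from the minimum at the reactant end of the path, by 5.7 kcal/mol. Set side by side, the barrier in electronic energy above the minimum at the reactant end of the path in the gas phase, always with the saddle point and the minima on both sides as optimised at B3LYP-D3(BJ)/def2-SVP, comes to 49.6 kcal/mol at B3LYP-D3(BJ)/def2-SVP, 50.0 kcal/mol at B3LYP/def2-SVP, 55.6 kcal/mol at M06-2X/def2-TZVP and 55.3 kcal/mol at ωB97M-V/def2-TZVP.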